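How far along its path does the saddle point of this step lie, and how does that compare with other steps of its kind?

Start at the reactant end of the path, where each bond still stands as drawn on the left of this reaction: `C/[N+:8]([O-:2])=[CH:1]/C1CC1.N#CC[CH:7]=[CH2:3]>>C[N:8]1[O:2][CH2:3][C@H:7](CC#N)[C@@H:1]1C1CC1`.

The step drawn here, read from left to right, is a 1,3-dipolar cycloaddition of a nitrone to an alkene.

Let us read the left side slowly, one molecule at a time. The molecule on the left is the nitrone. Its nitrogen, N8, carries a formal positive charge, and its oxygen, O2, carries a formal negative charge. N8 is singly bonded to O2 and doubly bonded to the carbon C1, and it also bears a methyl group. C1 carries one hydrogen and a cyclopropyl group. That group is a ring of three carbons, and it stays intact from left to right.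

The other molecule is a terminal alkene, and its double bond joins C7 to C3. C3 is the methylene end, with two hydrogens and no other group. C7 has one hydrogen and a cyanomethyl group: a methylene carbon, and attached to that the cyano group. The cyano group is therefore held one carbon away from C7, and its triple bond stays as it is across the reaction.

Now look across at the right side and see which atoms have new partners. C1 is bonded to C7, so C1-C7 forms. O2 is bonded to C3, so O2-C3 forms. These are the two bonds that form, and each one joins an end of the three-atom unit C1, N8, O2 to an end of the alkene unit. Two drawn double bonds change as well: C1-N8 drops to a single bond, and C7-C3 drops to a single bond. N8 and O2 stay bonded to each other, and the formal charges on them are gone.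

The product holds a ring of five atoms: one nitrogen, one oxygen and three carbons. Walk round it and you pass N8, O2, C3, C7 and C1, then return to N8. The carbon with the cyclopropyl group has become the neighbour of the carbon with the cyanomethyl group, and the oxygen sits on the methylene end. The drawing fixes the configuration at both C1 and C7. N8 keeps its methyl group.

Energies are electronic, at B3LYP-D3(BJ)/def2-SVP in the gas phase, counted from the complex of the two partners; how far a bond has come means the share made of its change in Wiberg bond order between the path's two ends. The transition state computed for this step is the exo one.

21.7 kcal/mol is the barrier, -15.1 kcal/mol the reaction energy.

The saddle point in numbers: C1-C7 2.20 Å (bond order 0.39) and O2-C3 2.05 Å (bond order 0.40).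

The 415 steps of its class, computed alike, have a median of 39% for how far the two forming bonds have come at the saddle point, and eight of ten lie between 30% and 42%; here it is 41% on the mean: this step lies at the upper edge of that span, within a point of its end.

Up to a reaction energy of -20.9 kcal/mol, their median, these steps make up the more downhill half, with saddle points at a median of 37%; the other half at 41%: in this class the bonds have come less far at the saddle points of the more downhill steps; this step is of the less downhill half.

Beside two other classes computed alike, from the most downhill on, each with its median reaction energy and the median of how far the bonds have come at its saddle points: a 1,3-dipolar cycloaddition of a nitrile ylide to an alkene, 166 steps: -61.9 kcal/mol, 23%; this step's class, 415 steps: -20.9 kcal/mol, 39%; a [1,7]-sigmatropic hydrogen shift, 67 steps: -3.7 kcal/mol, 49%.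

On a next step of this step's class allow for 9 points to either side of the class's median: eight of ten or more of its steps lie within that; less far the more downhill that next step is. At the more reliable ωB97M-V/def2-TZVP the median reaction energy for the 1,3-dipolar cycloaddition of a nitrile ylide to an alkene would be about -70 kcal/mol in place of -61.9 kcal/mol.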